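`C/C=[C:2](/O)[CH:1](N)[C-:7]=[NH2+:9]`

In step 1 C2-C7 forms and C2-C1 breaks. The reactant is `C/C=C(/O)C(N)[C-]=[NH2+]`, drawn with labels as `C/[CH:8]=[C:2](/O)[CH:1](N)[C-:7]=[NH2+:9]`. Read from the methyl end, it is an open chain. C8 is doubly bonded to C2. C2 carries a hydroxyl group and is singly bonded to C1. C1 carries an amino group and a hydrogen and is bonded in turn to C7. C7 has a formal negative charge and two neighbours, C1 and N9, and its double bond to N9 puts the formal positive charge on that nitrogen.

What this change leaves behind is `C/C=C(O)\C(N)=C/N`, with labels `C/[CH:8]=[C:2](O)\[C:7]([NH2:9])=[CH:1]/N`. In this product C2, the carbon that bears the hydroxyl group, is attached to C7. C1 now closes the carbon chain and holds its amino group and its hydrogen. Two further bonds are drawn differently on the two sides. C7-N9 drops to a single bond, and N9 becomes a plain amino nitrogen. C7-C1 rises to a double bond. Both formal charges are absent from the product, which is a neutral chain with two carbon-carbon double bonds joined at C2 and C7.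

At the saddle point the three carbons C1, C2 and C7 form a ring of three atoms, with N9 outside it. How far has each of the two bonds to C2 come there? The optimised geometry has lengths of 1.69 Å for C2-C7 and 1.76 Å for C2-C1 at the saddle point of step 1. Charges are IAO charges and bond orders are Wiberg bond orders in the IAO basis, at B3LYP-D3(BJ)/def2-SVP on the data set's geometries. By that measure the saddle point shows a bond order of 0.63 for C2-C7 at the saddle point of step 1 and a bond order of 0.56 for C2-C1. The two bonds that change only in order show a bond order of 1.26 for C7-N9 and a bond order of 1.19 for C7-C1.

How high does this three-membered arrangement lie? All energies here are electronic energies, without zero-point or thermal corrections, at B3LYP-D3/TZVP in the gas phase; a barrier counts from the molecule before its step, optimised on its own. The RGD1 data set reports no path followed from any of these saddle points at a DFT level: it tied each to its reaction by a trained classifier; the energies, at B3LYP-D3/TZVP, are the set's; the bond orders and charges, at B3LYP-D3(BJ)/def2-SVP on its geometries, are ours. The data set lists step 2 in the opposite direction: there the side told here as the reactant is listed as the product, and the barrier told here is counted from the data set's own energies of the saddle point and of that side. For this opening step the computed result is a barrier of 27.6 kcal/mol for step 1. It comes with a reaction energy of -28.9 kcal/mol for step 1. From the neutral product two directions are open within the chain. From the product of step 1 the way back is lower than the way on: 56.4 kcal/mol back over step 1's saddle point, 61.8 kcal/mol on over step 2's.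

Which of several like atoms carries a label into the next step is our convention, no finding; otherwise an atom keeps its label throughout.

In step 2 C7-C8 forms and C2-C7 breaks. On the drawings this is again the transfer of one carbon's attachment between two neighbouring carbons. In the reactant `C/[CH:8]=[C:2](O)\[C:7]([NH2:9])=[CH:1]/N`, C7 is bonded to C2, and C2 is doubly bonded to C8, the carbon that carries the methyl group. In the product `[H]/[O+]=[C-]/C(C)/C(N)=C\N`, with labels `[H]/[O+]=[C-:2]/[CH:8](C)/[C:7]([NH2:9])=[CH:1]\N`, C7 is attached to C8. C8 now has four single bonds: to the methyl group, to a hydrogen, to C2 and to C7. C2-C8 drops to a single bond. C2 is left with two neighbours, C8 and the oxygen. It is drawn with a formal negative charge. The oxygen, doubly bonded to it and bearing its hydrogen, is drawn with a formal positive one. The fragment made of C7, its amino group, the double bond to C1 and the amino group on C1 is drawn with unchanged bonds on both sides of this step.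

At the saddle point C2, C7 and C8 form a ring of three atoms. Which of the two bonds to C7 is the stronger one there? The geometry has lengths of 1.62 Å for C2-C7 and 1.88 Å for C7-C8 at the saddle point of step 2. The bond-order analysis assigns a bond order of 0.74 for C2-C7 and a bond order of 0.47 for C7-C8, and to the remaining side of the ring a bond order of 1.32 for C2-C8. The calculation assigns to this step a barrier of 61.8 kcal/mol for step 2. Beside it stand a reaction energy of 48.1 kcal/mol for step 2 and a reverse barrier of 13.7 kcal/mol for step 2.

From the first structure to the last, by the labels: C7-C8 is there at the end and was not at the start; C2-C1 was there at the start and is not at the end; C2-C7 forms and breaks again on the way.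

With the last structure reached, the two entries can be placed on one energy scale. What that placing does and does not show has to be said beforehand. Each step is an entry of its own in the data set; we have joined them: one entry's product is the next entry's reactant, and its energies in the two entries agree within 0.05 kcal/mol. Whether a molecule would take this road, the numbers do not say. How is a height on the common scale made? The product of step 1 lies 28.9 kcal/mol below the starting molecule; step 2's barrier is 61.8 kcal/mol; so its saddle point lies 32.9 kcal/mol above the starting molecule. That height also marks the top of the whole: the highest point of this chain is the saddle point of step 2, 32.9 kcal/mol above the starting molecule. As for the last structure, this chain ends 19.2 kcal/mol above the starting molecule.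

Several matters remain open. Is each saddle point truly tied to the two sides assigned to it? Does the neutral molecule in the middle have exits other than the two described? How would the heights look with zero-point and thermal corrections included? The calculations at hand are silent on all three. What they do allow is a comparison of the two steps within this chain: step 2 has the largest barrier, 61.8 kcal/mol, which is also the largest rise to any later saddle point: judged by electronic energy, it is the slowest step of this chain.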